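`CC(C)/[CH:8]=[S+:9]/[O-:3].C[C:6](C1CC1)=[CH2:7]>>CC(C)[C@H:8]1[S:9][O:3][CH2:7][C@@:6]1(C)C1CC1`

`CC(C)/[CH:8]=[S+:9]/[O-:3].C[C:6](c1ccoc1)=[CH2:7]>>CC(C)[C@H:8]1[S:9][O:3][CH2:7][C@@:6]1(C)c1ccoc1`

Each of the two reactions drawn here, read from left to right, is a 1,3-dipolar cycloaddition of a sulfine (a thiocarbonyl oxide) to an alkene.

Both reactions start from the same sulfine. In it, C8 carries an isopropyl group and one hydrogen and is double-bonded to S9; S9 bears a formal positive charge, and O3, attached to S9, a formal negative one. Each alkene has a methylene end, C7, double-bonded to C6, and C6 carries a methyl group. In both reactions, two bonds form: C8-C6 and O3-C7. C8-S9 drops to a single bond, and C6-C7 drops to a single bond. No atom leaves either molecule. The one group that is changed stands on C6, an atom of the new C8-C6 bond. The cyclopropyl member has a three-membered carbon ring there. The 3-furyl member has a five-membered ring of four carbons and one oxygen, attached through a ring carbon that is not bonded to that oxygen. Each product is an uncharged five-membered ring that runs C8, S9, O3, C7, C6 and back to C8. In it, C6 is bonded to C7, C8, the methyl group and the changed group, and C8 keeps its isopropyl group and its hydrogen.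

For either member a barrier is the height above the separated molecules; no lower barrier is named where the two lie within 1.0 kcal/mol; both levels are asked on one set of geometries, optimised at B3LYP-D3(BJ)/def2-SVP; every barrier below is an electronic energy in the gas phase.

At B3LYP/def2-SVP one finds a barrier of 24.0 kcal/mol for the cyclopropyl member and of 22.1 kcal/mol for the 3-furyl member; the gap is 1.9 kcal/mol, and the lower barrier is the 3-furyl member's.

The barriers at B3LYP-D3(BJ)/def2-SVP are 11.5 kcal/mol for the cyclopropyl member and 8.6 kcal/mol for the 3-furyl member, a gap of 2.9 kcal/mol with the 3-furyl member as the lower.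

The barriers move by -12.5 kcal/mol for the cyclopropyl member and by -13.5 kcal/mol for the 3-furyl member between B3LYP/def2-SVP and B3LYP-D3(BJ)/def2-SVP; the gap, the 3-furyl member's barrier less the cyclopropyl member's, goes from -1.9 kcal/mol to -2.9 kcal/mol: a move of 1.0 kcal/mol.

Among 436 counted pairs that 356 reactions of the class form, by size, the median move is 10.2 kcal/mol for a barrier and 0.6 kcal/mol for a gap, and eight gaps of ten move by 1.1 kcal/mol or less; 280 of the pairs have a gap that is called at B3LYP/def2-SVP: at B3LYP-D3(BJ)/def2-SVP the order is kept in 250 of these, turned round in none and too close to call in 30; this pair is one of those counted.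

When a further pair of the class is taken up, the gap at B3LYP-D3(BJ)/def2-SVP is estimated as the gap at B3LYP/def2-SVP, plus or minus 1.1 kcal/mol in eight cases of ten; a single barrier is another matter: its median move, 10.2 kcal/mol, is at least twice the gap's, 0.6 kcal/mol; the 1.1 kcal/mol comes from the spread of the gaps' moves and holds nothing of the error of either level.

The gap of this pair moves by 1.0 kcal/mol, which lies within the 1.1 kcal/mol of eight in ten; the 3-furyl member has the lower barrier at B3LYP/def2-SVP and at B3LYP-D3(BJ)/def2-SVP alike: the order holds.

How often such an estimate holds was counted on some computed cases of the class; for further cases it may hold less often.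

The def2-SVP basis is too small for the bonds of oxidised sulfur. Outside that comparison, on the same geometries, the more reliable ωB97M-V/def2-TZVP gives barriers of 23.3 kcal/mol for the cyclopropyl member and 20.7 kcal/mol for the 3-furyl member.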